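Which groups sit near the reacting atoms, as drawn? The acetyl(methyl)amino member starts from `CC(=O)N(C)[C:8]1=[C:4](C(F)(F)F)[N:3](C)[C:6](=[O:9])[C:5]1=O`, and the isobutyl member starts from `CC(C)C[C:8]1=[C:4](C(F)(F)F)[N:3](C)[C:6](=[O:9])[C:5]1=O`. Each is a five-membered ring of C8, C4, N3, C6 and C5. N3 carries a methyl group, C4 a trifluoromethyl group, and C6 and C5 each a carbonyl oxygen. The two reactants differ only in the group on C8.

What happens to that ring? For the acetyl(methyl)amino member the reaction as drawn is `CC(=O)N(C)[C:8]1=[C:4](C(F)(F)F)[N:3](C)[C:6](=[O:9])[C:5]1=O>>CC(=O)N(C)[C:8](/[C:4](C(F)(F)F)=[N:3]/C)=[C:5]=O.[C-:6]#[O+:9]`. Carbon monoxide leaves: N3-C6 breaks and C6-C5 breaks. N3-C4 rises to a double bond, C5-C8 rises to a double bond, C6-O9 rises to a triple bond, and C8-C4 drops to a single bond. The isobutyl member is drawn with the same changes. So the varied group sits on no atom that loses a bond: C8 keeps its three neighbours and stands next to C5, which loses C6.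

What should such a group do from that position? The forecaster reasoned that C5 would turn electron-poor for a moment as the C5-C6 bond stretched. It reasoned that the amide nitrogen on C8 could feed electrons into C5 through C8 (a mistake for the ring as drawn, where that nitrogen donates towards C4), and that the isobutyl group would give no such help. The forecaster argued, again mistakenly, that the same nitrogen would also stabilise the reactant through the C5 ketone, with which it is only cross-conjugated, and that this would cancel part of the gain. The forecaster concluded that the acetyl(methyl)amino member would have the lower barrier, and that a real gap would remain after the cancelling.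

The level is ωB97M-V/def2-TZVP//B3LYP-D3(BJ)/def2-SVP in the gas phase and the energies are given in electronic energy, unless something else is named; a barrier is counted from the reactant at its lowest located minimum. The blind forecast that the acetyl(methyl)amino member would have the lower barrier holds: the barrier in electronic energy above the reactant at its lowest located minimum at ωB97M-V/def2-TZVP//B3LYP-D3(BJ)/def2-SVP in the gas phase for the acetyl(methyl)amino member, 47.1 kcal/mol, is lower than that for the isobutyl member, 49.0 kcal/mol. As to the size of the difference, the blind forecast of 2.0 kcal/mol for the gap by which the acetyl(methyl)amino member would lie below the other, both barriers taken in electronic energy above the reactant at its lowest located minimum at ωB97M-V/def2-TZVP//B3LYP-D3(BJ)/def2-SVP in the gas phase, came out 0.1 kcal/mol too large, which counts as a hit. Stated from one member to the other, the barrier in electronic energy above the reactant at its lowest located minimum at ωB97M-V/def2-TZVP//B3LYP-D3(BJ)/def2-SVP in the gas phase of the isobutyl member lies 1.9 kcal/mol above that of the acetyl(methyl)amino member.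

What has to be known next is what each transition state looks like. By bond order is meant the Wiberg bond order in the IAO basis, by charge the IAO charge, at B3LYP-D3(BJ)/def2-SVP. The question goes to C6-C5, whose end C5 stands next to C8. Then it goes to N3-C6, the ring bond opposite C8. The atoms to check are N3, C6 and C5. Set side by side, the two members are about the same in the share of its change in bond order that N3-C6 has made, the share of its change in bond order that C6-C5 has made, the charge on N3, the charge on C6 and the charge on C5, all at the transition state.

Where on the path do these saddle points stand? The transition state is late in both members.

And where does the step end, with the open-chain product and carbon monoxide apart? The reaction energy in electronic energy between the separate, relaxed molecules of the two sides at ωB97M-V/def2-TZVP//B3LYP-D3(BJ)/def2-SVP in the gas phase for the acetyl(methyl)amino member, 30.1 kcal/mol, and that for the isobutyl member, 30.3 kcal/mol, are about the same.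

One check remains, on the energies from the geometry optimisation itself. The barrier in electronic energy above the reactant at its lowest located minimum at B3LYP-D3(BJ)/def2-SVP in the gas phase for the acetyl(methyl)amino member, 49.8 kcal/mol, is lower than that for the isobutyl member, 51.2 kcal/mol.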